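Start with the groups on the reacting atoms, in the reaction as drawn: `CN(C)/[CH:6]=[CH:5]/[CH:8]=[CH2:7].N#C[C:2](C#N)=[CH2:9]>>CN(C)[C@H:6]1[CH:5]=[CH:8][CH2:7][C:2](C#N)(C#N)[CH2:9]1`. What do you see? In the first molecule, a chain of four carbons runs C6, C5, C8, C7. C6 carries the dimethylamino group, and C7 is a methylene end. In the second molecule, C2 carries two cyano groups and C9 is a methylene end.

Which bonds must form? C7-C2 and C6-C9, and with these two new bonds a six-membered ring closes. And the bonds drawn double? C8-C5 rises to a double bond. C7-C8 drops to a single bond, C5-C6 drops to a single bond, and so does C2-C9. As drawn, from left to right, this step is a Diels-Alder reaction.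

At the saddle point the reacting atoms form a ring of six atoms. That saddle point and the minima on both sides were optimised at B3LYP-D3(BJ)/def2-SVP in the gas phase. You then take those geometries to two further levels as single points: B3LYP-D3(BJ)/6-31G(d) and B3LYP/6-31G(d). So two questions are open. How high is the barrier at each level? And how far apart do the numbers lie for this one saddle point?

Unless something else is named, an energy here is an electronic energy at B3LYP-D3(BJ)/def2-SVP in the gas phase and a barrier is counted from the separated molecules. Take the shifts before the barriers. What does a change of basis set do here? From B3LYP-D3(BJ)/def2-SVP to B3LYP-D3(BJ)/6-31G(d)//B3LYP-D3(BJ)/def2-SVP the barrier, counted from the separated molecules, falls by 1.2 kcal/mol; both barriers are in electronic energy in the gas phase. And the remaining level? From B3LYP-D3(BJ)/def2-SVP to B3LYP/6-31G(d)//B3LYP-D3(BJ)/def2-SVP the barrier, counted from the separated molecules, rises by 10.2 kcal/mol; both barriers are in electronic energy in the gas phase.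

Now the barriers themselves, in the same order. For the level of the geometry, you get a 9.8 kcal/mol barrier at B3LYP-D3(BJ)/def2-SVP in the gas phase, in electronic energy, above the separated molecules. Next comes an 8.6 kcal/mol barrier at B3LYP-D3(BJ)/6-31G(d)//B3LYP-D3(BJ)/def2-SVP in the gas phase, in electronic energy, above the separated molecules. The third figure is a 20.0 kcal/mol barrier at B3LYP/6-31G(d)//B3LYP-D3(BJ)/def2-SVP in the gas phase, in electronic energy, above the separated molecules.

Now turn to the other end of the path, the ring product `CN(C)[C@H]1C=CCC(C#N)(C#N)C1`. What energy separates it from the two starting molecules? For the level of the geometry, the calculation has a -34.0 kcal/mol reaction energy at B3LYP-D3(BJ)/def2-SVP in the gas phase, in electronic energy, between the separate, relaxed molecules of the two sides. Next comes a -35.8 kcal/mol reaction energy at B3LYP-D3(BJ)/6-31G(d)//B3LYP-D3(BJ)/def2-SVP in the gas phase, in electronic energy, between the separate, relaxed molecules of the two sides. The third figure is a -25.2 kcal/mol reaction energy at B3LYP/6-31G(d)//B3LYP-D3(BJ)/def2-SVP in the gas phase, in electronic energy, between the separate, relaxed molecules of the two sides.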